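`C=[C:9]1[O:2][C:5](=O)[C@:3]1(C)c1ccccn1>>C=[C:9]=[O:2].C[C:3](c1ccccn1)=[C:5]=O`

`C=[C:9]1[O:2][C:5](=O)[C@@:3]1(C)C(F)(F)F>>C=[C:9]=[O:2].C[C:3](C(F)(F)F)=[C:5]=O`

The pair shown is made of two reactions of a single class: each time, from left to right as drawn, a [2+2] cycloreversion of a 4-alkylidene beta-lactone to two ketenes.

The 2-pyridyl member and the trifluoromethyl member share their ring on the left-hand side: C9, O2, C5 and C3 form a four-membered ring in which C9 bears an exocyclic methylene group, C5 a carbonyl oxygen and C3 a methyl group. Each right-hand side holds two separate molecules. One of them, the unsubstituted ketene, is identical for both members and contains C9 and O2; the other is a disubstituted ketene that contains C3 and C5. The ring is gone on the right-hand side: C3-C9 breaks and C5-O2 breaks. C3-C5 rises to a double bond, and O2-C9 rises to a double bond. The one changed group is the fourth substituent on C3. In the 2-pyridyl member it is a pyridine ring joined through the carbon next to its nitrogen; in the trifluoromethyl member it is a carbon bearing three fluorines. On both sides this group sits directly on C3, an atom whose bonds change; on the right-hand side C3 carries it beside the methyl group, in the ketene that holds C3-C5.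

Neither the kind of energy nor the medium changes: each number is an electronic reaction energy in the gas phase; two reaction energies within 1.0 kcal/mol of each other are too close to call; otherwise the more negative one is named as the lower; right-hand side less left-hand side, taken between the separate, relaxed molecules of the two sides: that is either member's reaction energy; the four numbers rest on the structures optimised at B3LYP-D3(BJ)/def2-SVP.

Taken at B3LYP-D3(BJ)/def2-SVP, the reaction energy is 24.7 kcal/mol in the 2-pyridyl member's case and 28.1 kcal/mol in the trifluoromethyl member's: a difference of 3.4 kcal/mol, and the 2-pyridyl member lies lower.

For the reaction energy at ωB97M-V/def2-TZVP the calculation returns 26.1 kcal/mol for the 2-pyridyl member and 27.7 kcal/mol for the trifluoromethyl member: a difference of 1.6 kcal/mol, and the 2-pyridyl member lies lower.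

The trifluoromethyl member's reaction energy less the 2-pyridyl member's equals the energy of an exchange on paper, in which the trifluoromethyl member's reaction runs forwards and the 2-pyridyl member's backwards.

On going from B3LYP-D3(BJ)/def2-SVP to ωB97M-V/def2-TZVP the reaction energy of the 2-pyridyl member shifts by +1.4 kcal/mol, the one of the trifluoromethyl member by -0.4 kcal/mol; the difference between the two changes by 1.8 kcal/mol, from +3.4 kcal/mol to +1.6 kcal/mol.

From 41 reactions of this class 40 pairs were formed and counted: a pair's difference changes by a median of 0.3 kcal/mol, against 0.3 kcal/mol for a reaction energy alone, both as sizes; in eight pairs out of ten the change is 0.6 kcal/mol or less; 34 pairs can be ranked at B3LYP-D3(BJ)/def2-SVP, and at ωB97M-V/def2-TZVP the ranking is unchanged in 33, reversed in none and lost, as too close, in 1; this pair was itself counted for the class.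

If a pair is a new one of this class, estimate the difference at ωB97M-V/def2-TZVP by the one at B3LYP-D3(BJ)/def2-SVP; eight times out of ten the two lie within 0.6 kcal/mol; the lower member stays the lower in 33 of 34 pairs that can be ranked; single reaction energies are shifted no more than differences in this class: 0.3 kcal/mol against 0.3 kcal/mol in the median; agreement between the two settings is counted; the accuracy of either level is a separate matter.

Held against that rule, this pair's difference changes by 1.8 kcal/mol, outside the rule's 0.6 kcal/mol; at B3LYP-D3(BJ)/def2-SVP as at ωB97M-V/def2-TZVP, the lower reaction energy belongs to the 2-pyridyl member.

How often such an estimate holds was counted on some computed cases of the class; for further cases it may hold less often.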